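`c1ccc([C:3]2=[CH:1][C:5](=[O:7])[C:9](=[O:10])[O:6]2)c(C2OCCO2)c1>>c1ccc([C:3]([CH:1]=[C:5]=[O:7])=[O:6])c(C2OCCO2)c1.[C-:9]#[O+:10]`

`Brc1ccccc1[C:3]1=[CH:1][C:5](=[O:7])[C:9](=[O:10])[O:6]1>>Brc1ccccc1[C:3]([CH:1]=[C:5]=[O:7])=[O:6].[C-:9]#[O+:10]`

As drawn, from left to right, either reaction is a loss of carbon monoxide from a furan-2,3-dione to an alpha-oxoketene.

A single group separates the two substrates: the aryl ring on C3 carries a 1,3-dioxolan-2-yl group in the 1,3-dioxolan-2-yl member and a bromine atom at the same ring position in the bromo member. The 1,3-dioxolan-2-yl group, itself a five-membered ring, is attached through the carbon that lies between its two oxygen atoms. The reacting part is common to both members: a five-membered ring made up of C3, C1, C5, C9 and O6, with a double bond between C3 and C1, a carbonyl oxygen O7 on C5 and a carbonyl oxygen O10 on C9. O6 bridges C9 and C3. In both reactions O6-C9 and C9-C5 break, and the drawing shows no new bond forming between separate atoms. The ring opens and C9 departs with O10 as carbon monoxide. In the same step, O6-C3 rises to a double bond, C1-C3 drops to a single bond, C5-C1 rises to a double bond and C9-O10 rises to a triple bond. The organic product therefore has a ketone carbon, C3, bonded to O6 and the aryl ring, and a ketene unit running from C1 through C5 to O7. The changed group stands on the aryl carbon ortho to the one bonded to C3. Two aryl carbons separate it from C3, it stands on no atom that loses a bond and next to none, and it is carried into the organic product as drawn.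

Gaps of 1.0 kcal/mol or less are left uncalled; a barrier means, for both members, the height above the reactant at its lowest located minimum; all barriers here are electronic energies in the gas phase; the geometries come from B3LYP-D3(BJ)/def2-SVP for both levels. The 1,3-dioxolan-2-yl member's barrier stands at 30.6 kcal/mol and the bromo member's at 29.1 kcal/mol at M06-2X/def2-TZVP: the bromo member has the lower one, by 1.5 kcal/mol. At ωB97M-V/def2-TZVP, the 1,3-dioxolan-2-yl member has a barrier of 29.1 kcal/mol and the bromo member one of 27.8 kcal/mol; between the two lies a gap of 1.3 kcal/mol, the bromo member being the lower. The barriers move by -1.5 kcal/mol for the 1,3-dioxolan-2-yl member and by -1.3 kcal/mol for the bromo member between M06-2X/def2-TZVP and ωB97M-V/def2-TZVP; the bromo member's barrier less the 1,3-dioxolan-2-yl member's makes a gap of -1.5 kcal/mol before the change and of -1.3 kcal/mol after, a move of 0.2 kcal/mol. With 345 pairs of 238 reactions of this class counted, 1.2 kcal/mol is the median size of a barrier's move and 0.2 kcal/mol that of a gap's; eight of ten gaps move by 0.6 kcal/mol or less; the order that is called at M06-2X/def2-TZVP, in 196 pairs, stands at ωB97M-V/def2-TZVP in 186, is turned round in none and is too close to call in 10; the count holds this pair too. If a further pair of this class is in question, the gap at ωB97M-V/def2-TZVP is usually found within 0.6 kcal/mol of the gap at M06-2X/def2-TZVP; a single barrier is another matter: its median move, 1.2 kcal/mol, is at least twice the gap's, 0.2 kcal/mol; the 0.6 kcal/mol comes from the spread of the gaps' moves and holds nothing of the error of either level. This pair's own move of the gap, 0.2 kcal/mol, lies within the 0.6 kcal/mol of eight in ten; the bromo member has the lower barrier at M06-2X/def2-TZVP and at ωB97M-V/def2-TZVP alike: the order holds.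

How often such an estimate holds was counted on some computed cases of the class; for further cases it may hold less often.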